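`C/[N+:8]([CH2-:1])=[CH:4]/[C:3](C)=[O:7].N#CC[CH:2]=[CH2:6]`

What does one acetyl group on C4 do to this ring closure? Here is the reaction as drawn: `C/[N+:8]([CH2-:1])=[CH:4]/[C:3](C)=[O:7].N#CC[CH:2]=[CH2:6]>>C[N:8]1[CH2:1][C@@H:2](CC#N)[CH2:6][C@@H:4]1[C:3](C)=[O:7]`. The dipole `[CH2-:1]/[N+:8](C)=[CH:4]\[C:3](C)=[O:7]` has N8 in the middle with the formal positive charge, C1 with the formal negative charge, and C4 joined to N8 by a double bond. The alkene `[CH2:6]=[CH:2]CC#N` offers C2, which bears the cyanomethyl group, and the terminal carbon C6. Two bonds form, C4-C6 and C1-C2, and a ring of five atoms closes. Now take the group away: the hydrogen member starts from `[CH2:4]=[N+:8]([CH2-:1])C`, with hydrogen on C4 in place of acetyl and the same alkene. Where does the change sit? Directly on C4, an atom that gains a bond in this step, with the carbonyl carbon C3 bonded to it. So what should you ask? How high is the barrier with the group and without it, what differs at the transition state, and where does the step end?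

Begin with the height. The level is ωB97M-V/def2-TZVP//B3LYP-D3(BJ)/def2-SVP in the gas phase, the energies are given in electronic energy and a barrier is counted from the separated molecules, unless something else is named. Across the pair, going from the hydrogen member to the acetyl member raises the barrier in electronic energy above the separated molecules at ωB97M-V/def2-TZVP//B3LYP-D3(BJ)/def2-SVP in the gas phase by 7.4 kcal/mol, from -3.0 kcal/mol to 4.4 kcal/mol. Set a second pair of barriers beside that one: the barrier in electronic energy above the separated molecules at B3LYP-D3(BJ)/def2-SVP in the gas phase for the acetyl member, -0.1 kcal/mol, is higher than that for the hydrogen member, -6.8 kcal/mol.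

Now look at the saddle points. The transition state of the acetyl member is endo and s-cis, and that of the hydrogen member is endo. For the bonds, by bond order is meant the Wiberg bond order in the IAO basis, at B3LYP-D3(BJ)/def2-SVP. Which bond do you ask about? Take C4-C6, which forms at the very carbon that carries the group. The share of its change in bond order that C4-C6 has made at the transition state of the acetyl member, 28%, is larger than that at the transition state of the hydrogen member, 22%. And C1-C2, at the other end of the dipole? The share of its change in bond order that C1-C2 has made at the transition state of the acetyl member, 37%, is larger than that at the transition state of the hydrogen member, 20%. How do the two bonds stand within the hydrogen member? There, C4-C6 and C1-C2 are about equally far along at the transition state of the hydrogen member. How evenly do they form in each member? The synchronicity at the transition state of the hydrogen member, 0.97, is larger than that at the transition state of the acetyl member, 0.86. Now take the pair of bonds as a whole: the mean share of their change in bond order that the two forming bonds have made at the transition state of the hydrogen member, 21%, is smaller than that at the transition state of the acetyl member, 33%. The transition state is early in both members.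

Where does the step end? The reaction energy in electronic energy between the separate, relaxed molecules of the two sides at ωB97M-V/def2-TZVP//B3LYP-D3(BJ)/def2-SVP in the gas phase for the acetyl member, -57.1 kcal/mol, is higher than that for the hydrogen member, -75.8 kcal/mol.

Does the progress of C1-C2 go along with the barrier here?

In this pair the lower barrier in electronic energy above the separated molecules at ωB97M-V/def2-TZVP//B3LYP-D3(BJ)/def2-SVP in the gas phase goes with the smaller share of its change in bond order that C1-C2 has made at the transition state.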